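Question: for the ring closure `C[c:5]1[c:1](N)[cH:2][nH][cH:8]1>>C[C:5]1=[C:1](N)[CH:2]2N[CH:8]12`, how high is the barrier, how long is the forming bond at the saddle point, and where on the path does the saddle point lie?

The forecaster thought at once of a flat five-membered ring that would have to give up the stabilization of its cyclic pi system. As drawn, the reactant `C[c:5]1[cH:8][nH][cH:2][c:1]1N` has its ring nitrogen between C2 and C8. A new bond C2-C8 forms across the ring. The product `C[C:5]1=[C:1](N)[CH:2]2N[CH:8]12` is then a bicycle: a four-membered ring of carbon atoms shares one edge with a three-membered ring that contains the nitrogen. The amino group stands on C1 and the methyl group on C5, and in the product the one remaining double bond is drawn between these two carbons.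

The forecaster reasoned that the product would lie well above the reactant, since two small fused rings would replace the stabilized ring. It reasoned that the transition state should carry much of that cost. The pi system was expected to be disrupted before the new sigma bond could give anything back. The forecaster argued that the ring geometry would forbid the twisting that the orbitals would want, so that no pericyclic relief could be expected. The two substituents were expected to matter little, because the forecaster pictured them on carbons that would stay unsaturated. From all this the forecaster concluded that the barrier should be very high. It reasoned that the transition state of so costly a step should look like the product, with the new bond already short, and it guessed a late saddle point.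

Now the calculation, beginning with geometry. The optimised saddle point has a single imaginary frequency of 645i cm-1, and the path has a single stage. It shows C2-C8 at 2.01 Å at the transition state, against C2-C8 at 1.48 Å at the product end of the path. On this distance, the blind forecast of 1.92 Å for C2-C8 at the transition state was 0.09 Å too short, which counts as a hit.

Next comes the electronic structure of the saddle point. A convention is needed: bond orders are Wiberg bond orders in the IAO basis and charges are IAO charges, at B3LYP-D3(BJ)/def2-SVP. The new contact appears as C2-C8 with a bond order of 0.51 at the transition state. Around the carbon frame the calculation finds C1-C2 with a bond order of 1.00, C1-C5 with a bond order of 1.55 and C5-C8 with a bond order of 1.09. The two closing carbons differ in charge. C2 carries a charge of -0.17 e on C2 at the reactant end of the path and a charge of -0.33 e on C2 at the transition state. For its partner there is a charge of -0.11 e on C8 at the reactant end of the path and a charge of 0.09 e on C8 at the transition state.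

How far along is the saddle point? By bond order, C2-C8 has made 45% of its change in bond order. As to its position, the blind forecast that the transition state would be late does not hold: the saddle point is central.

The energies remain. Their convention: unless something else is named, an energy here is an electronic energy at ωB97M-V/def2-TZVP on geometries from B3LYP-D3(BJ)/def2-SVP in the gas phase, and a barrier is counted from the minimum at the reactant end of the path. Between the two minima the computed result is a reaction energy in electronic energy between the minima at the two ends of the path at ωB97M-V/def2-TZVP//B3LYP-D3(BJ)/def2-SVP in the gas phase that comes to 64.5 kcal/mol. The climb to the saddle point is a barrier in electronic energy above the minimum at the reactant end of the path at ωB97M-V/def2-TZVP//B3LYP-D3(BJ)/def2-SVP in the gas phase that comes to 98.0 kcal/mol. The blind forecast of 75.0 kcal/mol for the barrier in electronic energy above the minimum at the reactant end of the path at ωB97M-V/def2-TZVP//B3LYP-D3(BJ)/def2-SVP in the gas phase was 23.0 kcal/mol too low.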